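`C[n:7]1o[c:9](O)[cH:1][c:2]1=[O:3]`

Two bonds carry this rearrangement: N7-C9 forms and N7-C2 breaks. The whole change is `C[n:7]1o[c:9](O)[cH:1][c:2]1=[O:3]>>C[N:7]1O[C@:9]1(O)[CH:1]=[C:2]=[O:3]`. In the reactant `C[n:7]1o[c:9](O)[cH:1][c:2]1=[O:3]`, N7 is a member of a five-membered ring and is bonded to the carbonyl carbon C2, while C9, which bears the hydroxyl group, is joined to the ring oxygen and to C1. In the product `C[N:7]1O[C@:9]1(O)[CH:1]=[C:2]=[O:3]`, N7 is bonded to C9, so N7, the ring oxygen and C9 make up a three-membered ring. C2 has left the ring and stands in an open chain, with a double bond drawn to C1 on one side and to O3 on the other. As drawn, C9-C1 drops to a single bond and C2-C1 rises to a double bond. At the saddle point the reacting atoms form a ring of four atoms.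

The saddle point and the minima on both sides were optimised at B3LYP-D3(BJ)/def2-SVP in the gas phase; every other level enters as a single point on those structures. Two questions are open for this case. How high is the barrier of the migration of N7 from C2 to C9? And by how much does that number move when the level is changed while the structures are kept?

A convention is needed for what comes next: unless something else is named, an energy here is an electronic energy at B3LYP-D3(BJ)/def2-SVP in the gas phase, and a barrier is counted from the minimum at the reactant end of the path. For the barrier of this step, the barrier in electronic energy above the minimum at the reactant end of the path in the gas phase, always with the saddle point and the minima on both sides as optimised at B3LYP-D3(BJ)/def2-SVP, comes to 75.3 kcal/mol at B3LYP-D3(BJ)/def2-SVP, 75.4 kcal/mol at B3LYP/def2-SVP, 75.6 kcal/mol at M06-2X/def2-TZVP and 73.6 kcal/mol at ωB97M-V/def2-TZVP.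

The reaction energies are a separate matter. The geometry's own level gives a reaction energy of 41.7 kcal/mol in electronic energy between the minima at the two ends of the path at B3LYP-D3(BJ)/def2-SVP in the gas phase. With the dispersion term left out, the result is a reaction energy of 41.3 kcal/mol in electronic energy between the minima at the two ends of the path at B3LYP/def2-SVP//B3LYP-D3(BJ)/def2-SVP in the gas phase. The third level yields a reaction energy of 36.7 kcal/mol in electronic energy between the minima at the two ends of the path at M06-2X/def2-TZVP//B3LYP-D3(BJ)/def2-SVP in the gas phase. The fourth level returns a reaction energy of 37.2 kcal/mol in electronic energy between the minima at the two ends of the path at ωB97M-V/def2-TZVP//B3LYP-D3(BJ)/def2-SVP in the gas phase.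

There remain the shifts of the barrier, taken in the same order of levels. Set against B3LYP-D3(BJ)/def2-SVP, B3LYP/def2-SVP//B3LYP-D3(BJ)/def2-SVP moves the barrier, counted from the minimum at the reactant end of the path, by 0.2 kcal/mol, which counts as about the same, both in electronic energy in the gas phase. Set against B3LYP-D3(BJ)/def2-SVP, M06-2X/def2-TZVP//B3LYP-D3(BJ)/def2-SVP moves the barrier, counted from the minimum at the reactant end of the path, by 0.3 kcal/mol, which counts as about the same, both in electronic energy in the gas phase. Set against B3LYP-D3(BJ)/def2-SVP, ωB97M-V/def2-TZVP//B3LYP-D3(BJ)/def2-SVP lowers the barrier, counted from the minimum at the reactant end of the path, by 1.6 kcal/mol, both in electronic energy in the gas phase.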